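Which bonds are made and broken in `C[C:7](=[O:3])[N:2](C)[SiH2:6]CC#N>>C/[C:7]([O:3][SiH2:6]CC#N)=[N:2]\C`, and what stands at the reacting atoms on each side?

Si6-O3 has to form and Si6-N2 has to break. The step drawn here, read from left to right, is a 1,3-shift of a silyl group from nitrogen to oxygen.

The reactant is an amide: C7 carries a methyl group, a double bond to O3 and a single bond to N2, while N2 carries a methyl group and the silyl group. Si6 in that group bears two hydrogens and a cyanomethyl group, a methylene carbon that ends in the cyano group. The product is a silyl imidate: O3 links C7 to Si6, and N2 bears its methyl group and has no bond to silicon. N2-C7 rises to a double bond, and C7-O3 drops to a single bond.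

By reaction energy is meant the difference between the reactant and the product, each at its lowest located minimum; all energies are electronic energies in the gas phase; both levels are run on one set of geometries, from B3LYP-D3(BJ)/def2-SVP. From B3LYP/def2-SVP to B3LYP-D3(BJ)/def2-SVP this step's reaction energy goes from 5.5 kcal/mol to 6.5 kcal/mol, a shift of +1.0 kcal/mol. Among the 198 steps counted for this class, the median shift is +1.9 kcal/mol and eight of ten fall between +1.0 kcal/mol and +3.6 kcal/mol; this step is among those counted and lies at the lower end of that span. As to a further step of the class, add 1.9 kcal/mol to its reaction energy at B3LYP/def2-SVP to estimate the one at B3LYP-D3(BJ)/def2-SVP, give or take 1.7 kcal/mol, as far as that span reaches from the median; such a margin covers the move from one level to the other and says nothing of the error left at the second. Worked on this step, 5.5 kcal/mol plus 1.9 kcal/mol makes 7.4 kcal/mol; the value computed at B3LYP-D3(BJ)/def2-SVP is 6.5 kcal/mol; 0.9 kcal/mol apart, inside the margin.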